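`O=[C:5]1[CH:7]=[C:9](C(F)(F)F)[C@@H:1]1c1cccnc1`

Bonds that have to be made or broken: C5-C1, C5-C7, C7-C9 and C9-C1, in `O=[C:5]1[CH:7]=[C:9](C(F)(F)F)[C@@H:1]1c1cccnc1>>O=[C:5]=[CH:7]/[C:9](C(F)(F)F)=[CH:1]/c1cccnc1`. The step drawn here, read from left to right, is an electrocyclic ring opening of a cyclobutenone to a vinylketene.

Start with the reactant. Its four-membered carbocycle is built from C1, C5, C7 and C9, and these are the four reacting atoms. C5 is the ketone carbon and carries the oxygen. C7 carries one hydrogen and is double-bonded to C9. C9 carries the trifluoromethyl group. C1 is the saturated ring carbon: it carries one hydrogen and a pyridine ring, and it is bonded to both C5 and C9. The pyridine ring is attached through a ring carbon separated from the ring nitrogen by one carbon, and no bond at that nitrogen changes as drawn. C1 is also the one stereocentre of the reactant, drawn with a defined configuration.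

Now the changes. C5-C1 breaks, and no new sigma bond forms anywhere, so the four-membered ring opens to a chain. C5-C7 rises to a double bond. C9-C1 rises to a double bond. C7-C9 drops to a single bond.

New in the product: a ketene unit at C5 and C7, with the oxygen still on C5, and an alkene at C9-C1. C1 now bears its hydrogen and the pyridine ring as an alkene carbon, with its stereocentre gone. As drawn, the pyridine ring stands across that double bond from C7, on the same side as the trifluoromethyl group.

Barriers from the reactant at its lowest located minimum, in electronic energy, in the gas phase, on geometries optimised at B3LYP-D3(BJ)/def2-SVP. -0.7 kcal/mol: by so much this step's barrier moves from B3LYP-D3(BJ)/def2-SVP, 19.6 kcal/mol, to B3LYP-D3(BJ)/def2-TZVP, 18.9 kcal/mol. For that change the class's median is -1.3 kcal/mol over 578 steps computed alike; eight of ten lie between -2.1 kcal/mol and -0.7 kcal/mol; this step lies at the upper edge of that span. The barrier at B3LYP-D3(BJ)/def2-SVP with the class's median added came within 0.8 kcal/mol of the barrier at B3LYP-D3(BJ)/def2-TZVP in eight of ten or more of these steps: allow for as much on a next step of the class. For this step too the sum came within the allowance: 18.3 kcal/mol, 0.6 kcal/mol from its barrier at B3LYP-D3(BJ)/def2-TZVP.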